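`Cc1nc([N+](=O)[O-])cn1C[C:4](CNc1ccccc1)=[O:6].[IrH+:5]1<-2<-3<-4<-5(<-[NH2:3]CC[N:2]1S(c1ccc(C)cc1)(=O)=O)<-[c]1([c]5(C)[c]4([c-]2(C)[c]31C)C)C`

Both sides of the step keep the imidazole ring with its methyl and nitro groups, the phenylamino group on its carbon chain, the tosyl group on N2, the bridge of methylene groups from N2 to N3, and the methylated carbon ring on Ir5. The step reads `Cc1nc([N+](=O)[O-])cn1C[C:4](CNc1ccccc1)=[O:6].[IrH+:5]1<-2<-3<-4<-5(<-[NH2:3]CC[N:2]1S(c1ccc(C)cc1)(=O)=O)<-[c]1([c]5(C)[c]4([c-]2(C)[c]31C)C)C>>Cc1nc([N+](=O)[O-])cn1C[C@H:4](CNc1ccccc1)[OH:6].[Ir+:5]1<-2<-3<-4<-5(<-[c]6(C)[c]2(C)[c]5(C)[c-]3(C)[c]46C)[N:2](S(c2ccc(C)cc2)(=O)=O)CC[NH:3]1`. The step is the reduction of a carbonyl group by an iridium hydride and the amine bound beside it. Arrows mark atoms through which ligands lend electrons to the metal, and arrows from neighbouring carbons stand together for one side-on hold. Behind both geometries and energies stands the neural network potential OrbMol v2. At the start Ir5 carries pentamethylcyclopentadienyl and a tosylated ethylenediamine. Ir5 carries H5, N3 carries H3, and O6 is doubly bonded to C4, which stands between a methylene group on the imidazole nitrogen and a methylene group on the phenylamino nitrogen. The whole is neutral, as the charges drawn on the metal and on its ring cancel, and at the start and at the end the two molecules make up one complex. In the drawing C4-H5 and O6-H3 form, and Ir5-H5 and N3-H3 break. After the step C4 carries a hydroxyl group and is a stereocentre, N3 keeps one hydrogen, and Ir5 stays bonded to N2 and N3.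

The drawing leaves several things open. Do H5 and H3 travel in step, or does one run ahead? What happens to the link between C4 and O6, and to the bonds from Ir5 to its nitrogens? How straight are the paths of the two hydrogens at the saddle point? How much energy does the passage cost, and does it pay back?

The departing bonds come first. Ir5-H5 goes from 1.59 Å before the step to 1.95 Å in the transition state, and N3-H3 goes from 1.02 Å before the step to 1.09 Å at the transition state. The new bonds follow. C4-H5 moves from 1.22 Å at the transition state to 1.10 Å after the step, and O6-H3 is 0.99 Å after the step. At the saddle point the hydride lies nearer to carbon than to the metal but still bridges both, and the proton is on the move. No length is given for O6-H3 in the transition state, where the method is less sure. The heavy atoms answer the second question. O6-C4 is 1.21 Å before the step, 1.32 Å at the saddle and 1.41 Å after the step. Ir5-N3 goes from 2.15 Å before the step to 2.11 Å at the transition state and to 2.00 Å after the step, and before the step Ir5-N2 is 2.16 Å, at the transition state 2.09 Å, after the step 2.02 Å. The angles answer the third question. The angle Ir5-H5-C4 measures 150° in the transition structure, and the angle N3-H3-O6 is 164° at the transition state.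

OrbMol v2 approximates ωB97M-V/def2-TZVPD, and a small network taught at this level on similar steps corrected its electronic energies. The energies answer the last question. The scale is gas-phase electronic energy, from the first minimum. The passage costs an activation barrier of 9.7 kcal/mol. The barrier counts from one conformer and arrangement of the partners, and a lower one is not ruled out. The second minimum sits 2.9 kcal/mol below the first. Zero-point energy is left out of the electronic energies, and a hydrogen moves in this step. The earlier and later steps of the cycle were not calculated.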